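Two bonds have to be made in `C1CC[CH:2]=[N+:5]([O-:7])C1.C/[CH:9]=[CH:1]\C=O>>C[C@H:9]1[O:7][N:5]2CCCC[C@@H:2]2[C@H:1]1C=O`: C2-C1 and O7-C9. Every atom on the left reappears on the right. None of the atoms joined on the left parts from its neighbour on the right. Instead, C2-N5 drops to a single bond, and C1-C9 drops to a single bond. The ring molecule, `[O-:7][N+:5]1=[CH:2]CCCC1`, has six ring atoms, among them N5 and C2, which are joined by the double bond; N5 carries a formal positive charge, and O7, attached to N5, carries a formal negative charge. The second molecule, `C/[CH:9]=[CH:1]\C=O`, is an open chain of four carbons: C9 bears the methyl group, and C1 bears the formyl group. The two new bonds pair C2 with C1 and O7 with C9, the ends of the three-atom unit C2, N5, O7 with the two alkene carbons. In `C[C@H:9]1[O:7][N:5]2CCCC[C@@H:2]2[C@H:1]1C=O`, C9, O7, N5, C2 and C1 make up one ring of five atoms, and this ring shares N5 and C2 with the six-membered ring. C9, C1 and C2 are stereocentres as drawn.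

The step drawn here, read from left to right, is a 1,3-dipolar cycloaddition of a nitrone to an alkene. At the transition state the reacting atoms form a ring of five atoms, and the shape is exo, with the formyl group as the reference group, and s-trans. Along the path the bonds change in one stage. For the numbers that come next, energies are given in electronic energy at B3LYP-D3(BJ)/def2-SVP in the gas phase and a barrier is counted from the complex of the two partners, unless something else is named. By bond order is meant the Wiberg bond order in the IAO basis, by charge the IAO charge.

Which distances and bond orders do C2-C1 and O7-C9 have on the way up? 50% of the way along the stretch of the path in which the bonds change, the electronic energy at B3LYP-D3(BJ)/def2-SVP in the gas phase lies 13.7 kcal/mol above the complex of the two partners; C2-C1 measures 2.29 Å (bond order 0.28), O7-C9 measures 1.95 Å (0.42). Where does the transition state lie? 57% of the stretch of the path in which the bonds change lies before the transition state. How high is it? The calculation gives a barrier of 14.3 kcal/mol at B3LYP-D3(BJ)/def2-SVP in the gas phase, in electronic energy, above the complex of the two partners, beside a barrier of 14.4 kcal/mol at ωB97M-V/def2-TZVP//B3LYP-D3(BJ)/def2-SVP in the gas phase, in electronic energy, above the complex of the two partners. How far have the two forming bonds come there? Early or late is judged here by the bond orders: on average the two forming bonds have come 46% of their way at the transition state (early under 40%, late over 60%), which makes it central; the place on the way, in per cent of the stretch, is a second measure.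

Then C2-C1 and O7-C9 are the bonds to read again. 99% of the way along the stretch of the path in which the bonds change, the electronic energy at B3LYP-D3(BJ)/def2-SVP in the gas phase lies 5.3 kcal/mol below the complex of the two partners; C2-C1 measures 1.61 Å (bond order 0.90), O7-C9 measures 1.47 Å (0.90). From the point at 99% of that stretch the energy has 5.3 kcal/mol yet to fall to the minimum at the product end of the path. The step comes out with a -10.6 kcal/mol reaction energy at B3LYP-D3(BJ)/def2-SVP in the gas phase, in electronic energy, between the minima at the two ends of the path. B3LYP-D3(BJ)/def2-SVP puts this step's reaction energy too high: on the same geometries ωB97M-V/def2-TZVP gives -20.2 kcal/mol.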